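Student: Looking only at `OC[C@H:1]1[CH2:6]CCO1` and its products `OCC1=CCCO1` and `[H][H]`, how high is the barrier for this hydrogen elimination, and what does the saddle point look like?

Tutor: Let me begin with somebody who had only the drawings. The forecaster thought at once of four atoms that would have to rearrange their electrons in one ring. It reasoned that such a step should be among the hardest closed-shell steps, because two strong bonds to hydrogen would be given up while their replacements would be only partly there. The forecaster argued that the oxygen on C1 should let that carbon tolerate some positive character and should bring the barrier down somewhat against a bare alkane. It expected H1 to depart like a hydride, with its bond to C1 only mildly stretched. The forecaster pictured the bond from C6 to H6 as the more elongated of the two. The forecaster judged that the products would lie above the reactant and that the hydrogen molecule would be close to complete at the saddle point, so it expected a late transition state.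

Now the structures themselves, written with labels: `OC[C@@H:1]1OCC[CH2:6]1>>[H][H].OC[C:1]1=[CH:6]CCO1`. C1 is the ring carbon that bears the ring oxygen, the hydroxymethyl group and H1. C6 is the neighbouring ring methylene carbon, and H6 is one of its hydrogens. C1-H1 breaks, C6-H6 breaks, H1-H6 forms, and C1-C6 rises to a double bond. The reacting atoms C1, C6, H6 and H1 form a ring of four atoms at the transition state.

What about the geometry? In the reactant the calculation gives a C1-H1 distance of 1.10 Å in the reactant as the data set optimised it and a C6-H6 distance of 1.10 Å. At the saddle point the calculation gives lengths of 1.18 Å for H1-H6 and 1.92 Å for C1-H1 and 1.38 Å for C6-H6 at the transition state. For the new bond, the product side shows an H1-H6 distance of 0.75 Å in the products as the data set optimised them together. Comparing the two bonds from carbon to hydrogen, C6-H6 at the transition state, 1.38 Å, is shorter than C1-H1, 1.92 Å.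

Lengths are one measure; bond orders and charges are another. A word on their meaning: the charges are IAO charges and the bond orders are of Wiberg's kind, in the IAO basis, at B3LYP-D3(BJ)/def2-SVP on the data set's geometries. On how far each bond has come: C1-H1 has made 80% of its change in bond order at the transition state, and C6-H6 has made 60% of its change in bond order. For the new bond, H1-H6 has made 29% of its change in bond order. By both length and bond order, the hydrogen molecule is less complete at the saddle point than the forecaster expected. As an average, the three forming and breaking bonds have made 57% of their change in bond order on average. The carbon-carbon bond of the ring shows a bond order of 1.09 for C1-C6.

You may ask whether H1 carries charge like a hydride. In the reactant the calculation gives 0.13 e on H1 in the reactant as the data set optimised it and 0.07 e on C1. At the transition state it gives -0.37 e on H1 at the transition state and 0.38 e on C1. On the other side of the four-membered ring, the transition state has -0.42 e on C6 and 0.21 e on H6.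

Now the energies, and a convention for them: what follows is enthalpy at B97-D3/def2-mSVP in the gas phase wherever nothing else is named, with each barrier counted from the reactant as the data set optimised it. The energies at B97-D3/def2-mSVP are those of the data set of Grambow, Pattanaik and Green; the set checked that the motion of the imaginary mode fits the bonds that change and reports no path followed down from the saddle point; bond orders, charges and any energy named at B3LYP-D3(BJ)/def2-SVP are ours, on the data set's geometries. For the elimination the calculation gives a barrier of 101.0 kcal/mol in enthalpy at B97-D3/def2-mSVP in the gas phase (above the reactant as the data set optimised it). Between the two sides it gives a reaction energy of 22.9 kcal/mol in enthalpy at B97-D3/def2-mSVP in the gas phase (between the two sides as the data set optimised them). For the way back, the addition of the hydrogen molecule to the double bond, it gives a reverse barrier of 78.1 kcal/mol in enthalpy at B97-D3/def2-mSVP in the gas phase (above the products as the data set optimised them together, as one complex).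

That leaves the verdicts, item by item. On the height: the blind forecast of 98.0 kcal/mol for the barrier in enthalpy at B97-D3/def2-mSVP in the gas phase (above the reactant as the data set optimised it) came out 3.0 kcal/mol too low. On the bond at the oxygen-bearing carbon: the blind forecast of 1.40 Å for C1-H1 at the transition state came out 0.52 Å too short. On the bond at the methylene carbon: the forecast of 1.62 Å for C6-H6 came out 0.24 Å too long. On the position of the saddle point: the blind forecast that the transition state would be late does not hold: this is a central transition state.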